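Two bonds have to break in `C[n:4]1[n:6][n:3][c:2](-c2ccc(-c3ccc([N+](=O)[O-])cc3)o2)[n:9]1>>C[N-:4][N+:9]#[C:2]c1ccc(-c2ccc([N+](=O)[O-])cc2)o1.[N:6]#[N:3]`, C2-N3 and N4-N6, and none has to be made between atoms that start apart. As drawn, from left to right, this step is a loss of dinitrogen from a 2-substituted tetrazole to a nitrile imine. The reactant is built on a five-membered ring of four nitrogen atoms and one carbon atom, joined in the sequence N4, N6, N3, C2, N9 and back to N4. A methyl group stands on N4, which is the one ring nitrogen with a substituent. C2, the one ring carbon, bears a furan ring through the furan carbon next to the oxygen. The other furan carbon next to that oxygen carries a phenyl ring, and a nitro group stands on this phenyl ring para to the furan link. C2 has three neighbours in the reactant, namely N3, N9 and the furan carbon, and N4 has three as well, namely the methyl carbon, N6 and N9. N6 and N3 make up one product, dinitrogen, an uncharged molecule drawn with a triple bond. The other product is an open chain. In it, N4 keeps the methyl group and carries a formal negative charge, N9 carries a formal positive charge, and C2-N9 is drawn as a triple bond, with the furan ring on C2.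

Nothing was optimised in a solvent model: the gas-phase geometries are kept, and the energy in such a model is computed on them as they are; every barrier here is an electronic energy at B3LYP-D3(BJ)/def2-SVP; each barrier stands above the reactant at its lowest located minimum. For this step a barrier of 44.0 kcal/mol in the gas phase stands beside one of 45.9 kcal/mol in a conductor-like polarizable continuum model of toluene, a shift of +1.9 kcal/mol with the change of medium. With 274 steps of this class counted, this change of medium moves the barrier by +1.7 kcal/mol in the median; +0.6 kcal/mol to +2.0 kcal/mol covers eight of ten steps; this step is one of the counted; it lies within that span. With a further step of the class in view, the barrier in the gas phase plus 1.7 kcal/mol serves as the estimate of the one in the conductor-like model of toluene; the margin that goes with the estimate is 1.1 kcal/mol, the span's greatest distance from the median; that margin is on the change of medium alone; with 1.1 kcal/mol of margin on 1.7 kcal/mol, eight cases of ten share the sign of the shift, while its size runs from +0.6 kcal/mol to +2.0 kcal/mol. This step's barrier by the rule is 44.0 kcal/mol plus 1.7 kcal/mol, which is 45.7 kcal/mol; computed in the conductor-like model of toluene, the barrier is 45.9 kcal/mol, so that 0.2 kcal/mol lies between the two, inside the margin; had nothing been added, 1.9 kcal/mol would lie between the two.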